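Question: what barrier and what transition state belong to the step `COC(=O)O[C:4]1=[C:6](C)[C@H:7]2CC[C@@H:2]1[C:9]2=[O:8]>>COC(=O)O[C:4]1=[CH:2]CC[CH:7]=[C:6]1C.[C-:9]#[O+:8]`?

The forecaster pictured C9 as a carbonyl bridge that spans C2 and C7. The drawn reactant is a six-membered ring spanned by a one-carbon bridge. C2 is joined to C4, which bears the carbonate oxygen, and C7 is joined to C6, which bears the methyl group. C7-C9 and C2-C9 break, and C9 leaves with O8 as carbon monoxide. C7-C6 and C4-C2 rise to double bonds and C9-O8 rises to a triple bond, while C6-C4 drops to a single bond. The products are the diene `COC(=O)OC1=CCCC=C1C` and carbon monoxide `[C-]#[O+]`.

As drawn, from left to right, this step is a cheletropic loss of carbon monoxide from a cyclic ketone to a diene.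

The forecaster reasoned that a conjugated diene and a very stable small molecule would give a large driving force. It therefore expected a low barrier. The carbonate oxygen on C4 should donate electron density into the alkene and should stabilize partial charge at C2. The methyl group on C6 was thought to be a weak donor in the same direction for C7. From this the forecaster inferred a transition state with C2-C9 stretched a little further than C7-C9. A strongly downhill step with a small barrier should have an early transition state. The forecaster expected both breaking bonds to be only moderately elongated beyond a normal single bond, and the carbonyl bridge should still be clearly attached.

Start with the two breaking bonds in the reactant, where the calculation has C7-C9 measuring 1.55 Å at the reactant end of the path and C2-C9 measuring 1.55 Å. The optimised saddle point has C7-C9 measuring 2.08 Å at the transition state. The forecast of 1.97 Å for C7-C9 is 0.11 Å shorter than the calculated value and counts as a hit. Its partner bond, on the side of the oxygen-bearing carbon, comes to C2-C9 measuring 2.11 Å. The forecast of 2.08 Å for C2-C9 is 0.03 Å shorter than the calculated value and counts as a hit. C7-C9 at the transition state, 2.08 Å, and C2-C9, 2.11 Å, are about the same.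

What has happened to the bonding at that point? Charges are IAO charges and bond orders are Wiberg bond orders in the IAO basis, at B3LYP-D3(BJ)/def2-SVP. The two bridge bonds carry C7-C9 with a bond order of 0.41 at the transition state and C2-C9 with a bond order of 0.40. The bond order of C7-C9 at the transition state, 0.41, and that of C2-C9, 0.40, are about the same. Around the ring, the three carbon-carbon bonds of the future diene stand at C7-C6 with a bond order of 1.35 at the transition state, C4-C2 with a bond order of 1.35 and C6-C4 with a bond order of 1.34. The departing carbonyl unit shows C9-O8 with a bond order of 2.21. For the bridge carbon, the calculation places C9 with a charge of 0.40 e at the reactant end of the path beside C9 with a charge of 0.18 e at the transition state.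

Now the distance travelled along the path. C7-C9 has covered 55% of the way to its product bond order, and C2-C9 has covered 57% of the way to its product bond order. The two breaking bonds have made 56% of their change in bond order on average. The path runs in one stage, and along the path C2-C9 and C7-C9 change together. The saddle point has a synchronicity of 0.99 at the transition state. At the transition state, C2-C9 and C7-C9 are about equally far along. The blind forecast that the transition state would be early does not hold: the transition state is central.

That leaves the energies. The level is ωB97M-V/def2-TZVP//B3LYP-D3(BJ)/def2-SVP in the gas phase and the energies are given in free energy (harmonic, 1 M), unless something else is named; a barrier is counted from the minimum at the reactant end of the path. The step as a whole comes with a -1.0 kcal/mol reaction energy in free energy (harmonic, 1 M) between the minima at the two ends of the path at ωB97M-V/def2-TZVP//B3LYP-D3(BJ)/def2-SVP in the gas phase. At this level and between these minima, the driving force is smaller than the forecaster expected. The last question is the height of the saddle point. The barrier in free energy (harmonic, 1 M) above the minimum at the reactant end of the path in the gas phase, always with the saddle point and the minima on both sides as optimised at B3LYP-D3(BJ)/def2-SVP, comes to 31.6 kcal/mol at B3LYP-D3(BJ)/def2-SVP, 30.1 kcal/mol at B3LYP-D3(BJ)/6-31G(d), 35.5 kcal/mol at PBE0-D3(BJ)/def2-TZVP, 36.8 kcal/mol at ωB97X-D/6-311+G(d,p) and 34.7 kcal/mol at ωB97M-V/def2-TZVP. The blind forecast of 15.0 kcal/mol for the barrier in free energy (harmonic, 1 M) above the minimum at the reactant end of the path at ωB97M-V/def2-TZVP//B3LYP-D3(BJ)/def2-SVP in the gas phase lies 19.7 kcal/mol under the calculated value.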